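`COC(=O)[C@H]1[C@H](C(C)=O)[C@@:3]2(C)[N:7]=[CH:4][C@@H:6]1[N:8]=[N:1]2`

The two bridgehead carbons of the bicyclic reactant differ in what they carry. C3 bears a methyl group and is joined to N7, N1 and the ring carbon that holds the acetyl group. C6 bears a hydrogen and is joined to N8, C4 and the ring carbon that holds the ester group. Between C3 and C6 run three bridges of two atoms each: N7 with C4, N1 with N8, and the two substituted ring carbons.

The reaction as drawn is `COC(=O)[C@H]1[C@H](C(C)=O)[C@@:3]2(C)[N:7]=[CH:4][C@@H:6]1[N:8]=[N:1]2>>COC(=O)[C@H]1[C@H](C(C)=O)[C:3](C)=[N:7][CH:4]=[CH:6]1.[N:8]#[N:1]`. The step drawn here, read from left to right, is a retro-Diels-Alder loss of dinitrogen from the bicyclic adduct of an azine and an alkene.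

Two bonds break, C3-N1 and N8-C6, and N1-N8 becomes the triple bond of the departing molecule. In the remaining ring, C3-N7 rises to a double bond, C4-N7 drops to a single bond and C6-C4 rises to a double bond. How high does the saddle point between these structures lie? From which minimum is that height counted, and how far does the number move when the same geometries are taken to other levels of theory?

For this discussion, what follows is electronic energy at ωB97M-V/def2-TZVP on geometries from B3LYP-D3(BJ)/def2-SVP in the gas phase wherever nothing else is named, with each barrier counted from the reactant at its lowest located minimum. The calculation finds a barrier of 10.2 kcal/mol in electronic energy above the reactant at its lowest located minimum at ωB97M-V/def2-TZVP//B3LYP-D3(BJ)/def2-SVP in the gas phase for this loss of dinitrogen.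

The path also has a minimum at its reactant end, a starting point of its own. For the same saddle point, the count from there yields a barrier of 9.8 kcal/mol in electronic energy above the minimum at the reactant end of the path at ωB97M-V/def2-TZVP//B3LYP-D3(BJ)/def2-SVP in the gas phase.

The next variable is the method applied to the fixed structures. The barrier in electronic energy above the reactant at its lowest located minimum in the gas phase, always with the saddle point and the minima on both sides as optimised at B3LYP-D3(BJ)/def2-SVP, comes to 6.7 kcal/mol at B3LYP-D3(BJ)/def2-SVP, 9.0 kcal/mol at M06-2X/6-311+G(d,p), 9.7 kcal/mol at M06-2X/6-31G(d), 9.8 kcal/mol at PBE0-D3(BJ)/def2-SVP and 10.2 kcal/mol at ωB97M-V/def2-TZVP. Beside the level that supplied the geometries, each alternative carries a shift of its own. Taking the alternatives in turn, going from B3LYP-D3(BJ)/def2-SVP to M06-2X/6-311+G(d,p)//B3LYP-D3(BJ)/def2-SVP, in electronic energy in the gas phase, raises the barrier, counted from the reactant at its lowest located minimum, by 2.3 kcal/mol. In the same comparison, going from B3LYP-D3(BJ)/def2-SVP to M06-2X/6-31G(d)//B3LYP-D3(BJ)/def2-SVP, in electronic energy in the gas phase, raises the barrier, counted from the reactant at its lowest located minimum, by 3.0 kcal/mol. Likewise, going from B3LYP-D3(BJ)/def2-SVP to PBE0-D3(BJ)/def2-SVP//B3LYP-D3(BJ)/def2-SVP, in electronic energy in the gas phase, raises the barrier, counted from the reactant at its lowest located minimum, by 3.1 kcal/mol.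

The step leads to the six-membered ring of `COC(=O)[C@@H]1C=CN=C(C)[C@H]1C(C)=O` and to `N#N`. The step has a reaction energy of -37.4 kcal/mol in electronic energy between the minima at the two ends of the path at B3LYP-D3(BJ)/def2-SVP in the gas phase. It also has a reaction energy of -38.9 kcal/mol in electronic energy between the minima at the two ends of the path at ωB97M-V/def2-TZVP//B3LYP-D3(BJ)/def2-SVP in the gas phase.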